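At the reactant end of the path, before any bond has started to change, a single molecule stands there, and the step as drawn carries it to two: `O=[S@:1]1[O:7][CH2:9][CH:2]=[CH:4][C@H:6]1c1ccc(Br)cc1>>O=[S:1]=[O:7].Brc1ccc(/[CH:6]=[CH:4]/[CH:2]=[CH2:9])cc1`. As drawn, from left to right, this step is a retro-hetero-Diels-Alder loss of sulfur dioxide from a sultine to a diene.

What does the ring of the sultine consist of? Six atoms as drawn, in the order S1, O7, C9, C2, C4, C6, with C6 bonded back to S1. S1 is the sulfur, and it carries a further oxygen, unlabelled, doubly bonded and outside the ring. O7 is the ring oxygen and carries nothing beyond its two ring bonds, one to S1 and one to C9.

Which groups sit on the reacting atoms? C6 bears one hydrogen and a phenyl ring, and that phenyl ring has bromine at its para position. The neighbouring carbon, C4, bears one hydrogen, as does C2, and these two atoms share the one carbon-carbon double bond of the ring. C9 is a methylene carbon with two hydrogens and no other group. S1 and C6 are both drawn as stereocentres. So the aryl group stands on a carbon bonded directly to sulfur, and the methylene carbon stands directly on the ring oxygen.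

Which bonds break? Two, both single bonds of the ring: C6-S1 breaks and C9-O7 breaks. The ring opens in two places, so its six atoms part into two fragments: S1 with O7, and a chain of four carbons.

What becomes of the sulfur fragment? S1 keeps its unlabelled oxygen, and O7-S1 rises to a double bond. That gives sulfur dioxide.

And the four carbons? C6-C4 rises to a double bond, C2-C9 rises to a double bond, and C4-C2 drops to a single bond. The chain runs from C6, which still bears the aryl group, through C4 and C2 to the methylene end C9. It is now the diene, and its C6-C4 double bond is drawn trans. No pair of atoms unbonded in the reactant ends up bonded, so the step breaks two bonds and changes the order of four others.

What shape do the reacting atoms take between the two ends? At the saddle point S1, O7, C9, C2, C4 and C6 form a ring of six atoms, and the shape is endo.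

How far a bond has come means the share that it has made of its change in Wiberg bond order between the path's two ends; energies are electronic, at B3LYP-D3(BJ)/def2-SVP, in the gas phase, counted from the minimum at the reactant end of the path. The barrier comes to 18.4 kcal/mol, the reaction energy to +6.0 kcal/mol. At the saddle point C6-S1 measures 2.38 Å (bond order 0.34) and C9-O7 measures 1.89 Å (bond order 0.46).

At the saddle point the two breaking bonds have come 55% of their way on the mean; its class, 63 steps computed alike, has a median of 56%, with eight of ten from 52% to 57%: this step lies inside that span. Halved at the median of their reaction energies, +7.4 kcal/mol, these steps show a median of 54% at the saddle points of the less uphill half and of 56% in the other half: in this class the bonds have come less far at the saddle points of the less uphill steps; this step is of the less uphill half. Its class beside two others computed alike, in the order of their median reaction energies; each gives that median and the median of how far the bonds have come at the saddle points: 333 steps of the kind an intramolecular Diels-Alder reaction: -36.3 kcal/mol, 35%; 124 steps of the kind a transfer of two hydrogens from formic acid to a carbonyl group, drawn as one step: -17.4 kcal/mol, 42%; this step's own class, 63 steps: +7.4 kcal/mol, 56%. A next step of this step's class has 4 points to allow for around the class's median: eight of ten or more of its steps keep within that; less far the less uphill that next step is.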